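`N#C[C:5]([CH:7]=[CH2:6])=[CH2:9].C[C:3](c1ccccc1)=[S:4]>>C[C@@:3]1(c2ccccc2)[CH2:6][CH:7]=[C:5](C#N)[CH2:9][S:4]1`

`C[C:5]([CH:7]=[CH2:6])=[CH2:9].C[C:3](c1ccccc1)=[S:4]>>C[C:5]1=[CH:7][CH2:6][C@@:3](C)(c2ccccc2)[S:4][CH2:9]1`

The pair shown is made of two reactions of a single class: each time, from left to right as drawn, a hetero-Diels-Alder reaction of a diene with a thiocarbonyl compound.

One swap separates the two drawings: the cyano member carries a cyano group on C5, and the methyl member carries a methyl group on that same atom. Left-hand side, each time: a diene, four carbons in a row (C6, C7, C5, C9), with double bonds C6-C7 and C5-C9, beside one and the same thiocarbonyl compound, whose C3 holds a methyl group and a phenyl ring and is double-bonded to S4. Note to self: that methyl on C3 belongs to both members and is a separate thing from the varied group on C5. Right-hand side, each time: one molecule with a ring of six atoms, running C3, C6, C7, C5, C9, S4 and back to C3. New bonds, the same in both members: C6-C3 and C9-S4 form. Gone are three double bonds: C3-S4, C6-C7 and C5-C9 each drop to a single bond, while C7-C5 rises to a double bond. Now the varied group. On the left it sits on C5, an inner carbon of the diene and itself an atom whose bonds change, with C9 as its neighbour. On the right it sits on C5 as well, now a ring atom at the C7-C5 double bond, next to C9, the carbon bonded to S4.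

Either member's reaction energy is a difference between the separate, relaxed molecules of the two sides: right-hand side less left-hand side; the level B3LYP-D3(BJ)/def2-SVP and electronic energy are common to the four reaction energies; lower means more negative or less positive, and a lower member is named only where the two differ by more than 1.0 kcal/mol; in the solvent model no structure is relaxed again: reactants and products stand as optimised in the gas phase.

In the gas phase, -36.6 kcal/mol is computed as the reaction energy of the cyano member, -35.1 kcal/mol as that of the methyl member; the two differ by 1.5 kcal/mol, with the cyano member the lower.

The reaction energies in a conductor-like polarizable continuum model of acetonitrile are -35.6 kcal/mol (the cyano member) and -33.6 kcal/mol (the methyl member): a difference of 2.0 kcal/mol, and the cyano member lies lower.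

Subtracting the cyano member's reaction energy from the methyl member's gives the energy of a formal exchange: the methyl member's reaction forwards, the cyano member's backwards.

From the gas phase to the conductor-like model of acetonitrile, +1.0 kcal/mol is the shift of the cyano member's reaction energy and +1.5 kcal/mol that of the methyl member's; the difference between the two changes by 0.5 kcal/mol, from +1.5 kcal/mol to +2.0 kcal/mol.

The count for this class covers 32 pairs built from 54 reactions: a reaction energy shifts by 1.5 kcal/mol in the median, a difference by 0.2 kcal/mol (sizes only); eight in ten differences change by 0.5 kcal/mol at most; a lower member can be named in the gas phase in 26 pairs: in the conductor-like model of acetonitrile the same member is lower in 26, the other in none, and the call is too close in none; this pair is one of the pairs counted for the class.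

For one more pair from the class, the difference in the gas phase is kept as the estimate in the conductor-like model of acetonitrile, with 0.5 kcal/mol either way covering eight cases out of ten; the ranking is kept in 26 of 26 ranked pairs; one reaction energy alone shifts by 1.5 kcal/mol in the median, at least double the 0.2 kcal/mol of a difference; what is measured is the change of medium, not the error of the continuum model.

Carried over unchanged, this pair's difference would be off by 0.5 kcal/mol, within the 0.5 kcal/mol allowed; the ranking is the same both times: the cyano member lies lower in the gas phase and in the conductor-like model of acetonitrile.

How often such an estimate holds was counted on some computed cases of the class; for further cases it may hold less often.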